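How do I work out what happens when a tert-butyl radical meets this substrate?

Let us begin with the drawing and read it slowly: `C1=C[C@@]([C@@H]2[C@H]([C@@H](CC[C@@]2(C)C1=O)[C:4](=[CH2:1])C(OC)=O)O)(C)O.C[C:6](C)C>>C[C@]12[C@@H]([C@H]([C@H]([C:4]([CH2:1][C:6](C)(C)C)C(=O)OC)CC1)O)[C@](O)(C=CC2=O)C`. C1 is a methylene end, carrying two hydrogens and doubly bonded to C4. C4 bears the methyl ester group and is also attached to a ring carbon with one hydrogen on it. A neighbour of that ring carbon bears a hydroxyl group. The ring here is six-membered and shares a bond with a second six-membered ring, which holds a ketone, a carbon-carbon double bond and a tertiary alcohol. C6 is the radical centre of the tert-butyl radical, and it carries three methyl groups.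

Now compare the two sides. One bond forms, C1-C6, and no bond breaks. C1-C4 falls to a single bond. In the product the unpaired electron is drawn on C4, next to the ester group.

In kind, the step is an attack of a carbon radical at the methylene carbon of an alkene that bears a carbonyl group.

That leaves three things open. How close are C1 and C6 at the saddle? How much has C1-C4 stretched there? And what does the step cost?

Take the geometry first. The transition state has C1-C6 measuring 2.34 Å at the saddle, with C1-C4 of length 1.36 Å at the saddle. For comparison, the alkene of the reactant has a C1-C4 distance of 1.33 Å in the path's first minimum. The product has C1-C4 measuring 1.49 Å at the product end of the path, beside C1-C6 measuring 1.56 Å at the path's product end.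

Now the energies, and one convention for them: energies are gas-phase free energy (low modes after Grimme, 1 atm and 298 K), measured from the complex of both partners. The origin of the structures and energies is a neural network potential, OrbMol v2. For the addition of C6 to C1, the computation gives a barrier of 2.7 kcal/mol. Where does the step land? It comes out with a reaction energy of -21.7 kcal/mol, between the two end minima. Just one starting conformer and arrangement of the partners was followed. The potential aims to copy ωB97M-V with def2-TZVPD.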